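Which groups sit on the reacting atoms? In the alkene `CC(=O)N[CH:8]=[CH2:4]` the acetamido group stands on C8 through its nitrogen, and C4 is a methylene end with no group on it. In nitrous oxide `[N-:3]=[N+:9]=[O:2]` the atoms N3, N9 and O2 form a bare chain with N9 in the middle. N3 bears a formal negative charge and N9 a formal positive one.

What do the bonds do? The step as drawn is `[N-:3]=[N+:9]=[O:2].CC(=O)N[CH:8]=[CH2:4]>>CC(=O)N[C@@H:8]1[N:3]=[N:9][O:2][CH2:4]1`. The step drawn here, read from left to right, is a 1,3-dipolar cycloaddition of nitrous oxide to an alkene. O2-C4 and N3-C8 are the new bonds, C4-C8 drops to a single bond, and O2-N9 drops to a single bond. The ring of `CC(=O)N[C@H:8]1[CH2:4][O:2][N:9]=[N:3]1` has five atoms: C8, N3, N9, O2 and C4.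

How high should the climb be? The forecaster reasoned that nitrous oxide would be a reluctant partner. It thought that its cumulated pi system would resist bending. It argued that its frontier orbitals would be low in energy and poorly matched to a simple alkene. The acetamido nitrogen on C8 was thought to donate into the double bond. That donation should raise the occupied frontier orbital of the alkene and ease the barrier. The forecaster judged the barrier by setting the reluctance of the partner against that donation.

How far should the step run down? The forecaster reasoned that two sigma bonds would replace one carbon-carbon pi bond and the pi bonding of nitrous oxide. It expected the lost stabilisation of that partner and the lost conjugation of the alkene to limit the gain. It concluded that the step would run downhill.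

How high is the climb in the calculation? For the count, unless something else is named, an energy here is an electronic energy at ωB97M-V/def2-TZVP on geometries from B3LYP-D3(BJ)/def2-SVP in the gas phase and a barrier is counted from the separated molecules. The calculation arrives at a barrier that comes to 33.2 kcal/mol in electronic energy above the separated molecules at ωB97M-V/def2-TZVP//B3LYP-D3(BJ)/def2-SVP in the gas phase. The blind forecast of 28.0 kcal/mol for the barrier in electronic energy above the separated molecules at ωB97M-V/def2-TZVP//B3LYP-D3(BJ)/def2-SVP in the gas phase lies 5.2 kcal/mol under the calculated value.

From where is the climb counted? The separated molecules are one starting point. The complex of the two partners is another. From that second start the calculation has a barrier that comes to 35.7 kcal/mol in electronic energy above the complex of the two partners at ωB97M-V/def2-TZVP//B3LYP-D3(BJ)/def2-SVP in the gas phase.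

What does the level of theory do to the climb? On the geometries optimised at B3LYP-D3(BJ)/def2-SVP, the saddle point's and those of the minima on both sides, the barrier in electronic energy above the separated molecules in the gas phase comes to 28.3 kcal/mol at B3LYP-D3(BJ)/def2-SVP, 32.6 kcal/mol at M06-2X/6-311+G(d,p), 29.1 kcal/mol at PBE0-D3(BJ)/def2-SVP, 33.1 kcal/mol at ωB97X-D/def2-SVP and 33.2 kcal/mol at ωB97M-V/def2-TZVP. Take the levels one by one. Set against B3LYP-D3(BJ)/def2-SVP, M06-2X/6-311+G(d,p)//B3LYP-D3(BJ)/def2-SVP raises the barrier, counted from the separated molecules, by 4.3 kcal/mol; both barriers are in electronic energy in the gas phase. Next, set against B3LYP-D3(BJ)/def2-SVP, ωB97X-D/def2-SVP//B3LYP-D3(BJ)/def2-SVP raises the barrier, counted from the separated molecules, by 4.8 kcal/mol; both barriers are in electronic energy in the gas phase. Then, set against B3LYP-D3(BJ)/def2-SVP, PBE0-D3(BJ)/def2-SVP//B3LYP-D3(BJ)/def2-SVP moves the barrier, counted from the separated molecules, by 0.8 kcal/mol: the two values count as about the same; both barriers are in electronic energy in the gas phase.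

What does a surrounding medium do? Going from the gas phase to a conductor-like polarizable continuum model of acetonitrile at B3LYP-D3(BJ)/def2-SVP, in electronic energy, moves the barrier, counted from the separated molecules, by 0.0 kcal/mol: the two values count as about the same. Next, going from the gas phase to the SMD (solvation model based on density) continuum model of acetonitrile at B3LYP-D3(BJ)/def2-SVP, in electronic energy, lowers the barrier, counted from the separated molecules, by 1.6 kcal/mol. For the other solvent, going from the gas phase to a conductor-like polarizable continuum model of toluene at B3LYP-D3(BJ)/def2-SVP, in electronic energy, moves the barrier, counted from the separated molecules, by 0.1 kcal/mol: the two values count as about the same. Then, going from the gas phase to the SMD (solvation model based on density) continuum model of toluene at B3LYP-D3(BJ)/def2-SVP, in electronic energy, moves the barrier, counted from the separated molecules, by 0.9 kcal/mol: the two values count as about the same.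

Where does the step lead? The step ends with a reaction energy that comes to -3.6 kcal/mol in electronic energy between the minima at the two ends of the path at ωB97M-V/def2-TZVP//B3LYP-D3(BJ)/def2-SVP in the gas phase. Next comes a reaction energy that comes to 3.0 kcal/mol in electronic energy between the minima at the two ends of the path at B3LYP-D3(BJ)/def2-SVP in the gas phase. Then comes a reaction energy that comes to -8.0 kcal/mol in electronic energy between the separate, relaxed molecules of the two sides at ωB97M-V/def2-TZVP//B3LYP-D3(BJ)/def2-SVP in the gas phase. The blind forecast of -16.0 kcal/mol for the reaction energy in electronic energy between the separate, relaxed molecules of the two sides at ωB97M-V/def2-TZVP//B3LYP-D3(BJ)/def2-SVP in the gas phase lies 8.0 kcal/mol under the calculated value.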